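The ring of reacting atoms at the saddle point of `C[N:3](/[N:9]=[N:8]/N)[C:2](N)=O>>C/[N:3]=[N:9]/[N:8](N)[C:2](N)=O` has four members: C2, N3, N9 and N8. In the reactant, N3 carries the methyl group and the carbonyl carbon C2, and its third bond goes to N9. N9 is double-bonded to N8, which bears an amino group. C2 holds an oxygen and a second amino group. Reading across the arrow, C2-N8 forms and N3-C2 breaks, while N3-N9 rises to a double bond and N9-N8 drops to a single bond. So C2 passes from one end of the chain of three nitrogens to the other.

The saddle point and the minima on both sides of it were optimised at B3LYP-D3(BJ)/def2-SVP in the gas phase. The other two levels discussed here, B3LYP/def2-SVP and M06-2X/def2-TZVP, are single points on those structures. How high is the barrier at each level, and how far does the number differ from one level to the next? What reaction energy does each level assign to this step? Barriers are counted from the minimum at the reactant end of the path; unless something else is named they are given in electronic energy, in the gas phase, at B3LYP-D3(BJ)/def2-SVP.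

For the passage of C2 the optimised structures carry a barrier in electronic energy above the minimum at the reactant end of the path at B3LYP-D3(BJ)/def2-SVP in the gas phase that comes to 39.8 kcal/mol. The first single point returns a barrier in electronic energy above the minimum at the reactant end of the path at B3LYP/def2-SVP//B3LYP-D3(BJ)/def2-SVP in the gas phase that comes to 39.8 kcal/mol. The second single point gives a barrier in electronic energy above the minimum at the reactant end of the path at M06-2X/def2-TZVP//B3LYP-D3(BJ)/def2-SVP in the gas phase that comes to 42.0 kcal/mol.

Now the two ends of the path. The optimised minima are separated by a -0.9 kcal/mol reaction energy in electronic energy between the minima at the two ends of the path at B3LYP-D3(BJ)/def2-SVP in the gas phase. The first single point assigns the step a -0.8 kcal/mol reaction energy in electronic energy between the minima at the two ends of the path at B3LYP/def2-SVP//B3LYP-D3(BJ)/def2-SVP in the gas phase. The second assigns it a 1.2 kcal/mol reaction energy in electronic energy between the minima at the two ends of the path at M06-2X/def2-TZVP//B3LYP-D3(BJ)/def2-SVP in the gas phase.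

There remain the shifts of the barrier, each taken against the level of the optimisation. The dispersion term comes up for its own account: at B3LYP-D3(BJ)/def2-SVP, in electronic energy, the D3(BJ) dispersion term moves the barrier, counted from the minimum at the reactant end of the path, by 0.0 kcal/mol, which counts as about the same. For the second single point, going from B3LYP-D3(BJ)/def2-SVP to M06-2X/def2-TZVP//B3LYP-D3(BJ)/def2-SVP, in electronic energy in the gas phase, raises the barrier, counted from the minimum at the reactant end of the path, by 2.2 kcal/mol.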